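Question: follow the addition of `NCO` to `[H]/N=[NH+]\[CH-]C` along its path and say where the transition state lies, what its barrier is, and how far each changing bond has come at the points looked at.

At the reactant end there are two separate molecules. The one, with labels `[H]/[N:7]=[NH+:6]\[CH-:2]C`, carries a formal negative charge on C2 and a formal positive charge on N6, and N6 is drawn with a double bond to N7. C2 bears a methyl group. The other, `N[CH2:1]O`, has the carbon C1, which holds an amino group, a hydroxyl group and the hydrogen H1. The product is `C[CH:2]([NH:6][NH2:7])[CH:1](N)O`. Reading the one side against the other gives the list of changes. C1-C2 forms as a new carbon-carbon bond. N7-H1 forms, so that the outer nitrogen takes up the hydrogen. C1-H1 breaks. The bond N6-N7, drawn double at the start, drops to a single bond. The atoms C1, C2, N6, N7 and H1 make up a ring of five atoms at the transition state.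

Three things are open. Does the path run through one stage or through several? Where on it does the transition state come, and how high is it? And which of the two new bonds has come further there?

On the number of stages, the path has a single stage. Two conventions are needed for what comes next: barriers are counted from the complex of the two partners; unless something else is named they are given in electronic energy, in the gas phase, at B3LYP-D3(BJ)/def2-SVP, and the bond orders are of Wiberg's kind, in the IAO basis.

The place to look on the way up is the hydrogen H1, which is placed between C1 and N7, and beside it the distance between the two carbon atoms. 24% into the stretch of the path in which the bonds change, the electronic energy at B3LYP-D3(BJ)/def2-SVP in the gas phase stands at 41.4 kcal/mol above the complex of the two partners; C1-C2 is 2.46 Å long (bond order 0.16), N7-H1 is 1.49 Å long (0.26), C1-H1 is 1.21 Å long (0.69).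

Where is the top? The calculation finds that the transition state comes at 31% of the stretch of the path in which the bonds change, and judged by how far the bond changes have come, the transition state is central. For the height the calculation gives a barrier of 46.4 kcal/mol in electronic energy above the complex of the two partners at B3LYP-D3(BJ)/def2-SVP in the gas phase. With the energy taken anew on the same geometries, it gives a barrier of 45.6 kcal/mol in electronic energy above the complex of the two partners at ωB97M-V/def2-TZVP//B3LYP-D3(BJ)/def2-SVP in the gas phase.

Which of the two new bonds has come further at the top? According to the bond orders, at the transition state, N7-H1 is further along than C1-C2. How each of the three bonds moves through its own change is told bond by bond. For the carbon-carbon bond, C1-C2 reaches half of its change at 39% of the stretch of the path in which the bonds change. For the two bonds of the hydrogen, N7-H1 reaches half of its change at 29% of that stretch, and C1-H1 reaches half of its change at 30% of that stretch.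

What remains is the far side of the top. There the things to look at are the place of H1 relative to its old and its new partner, and the gap that is left between C1 and C2. 74% into the stretch of the path in which the bonds change, the electronic energy at B3LYP-D3(BJ)/def2-SVP in the gas phase stands at 24.0 kcal/mol above the complex of the two partners; C1-C2 is 2.15 Å long (bond order 0.70), N7-H1 is 1.03 Å long (0.88), C1-H1 is 2.03 Å long (0.05).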